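`Cl[C:5]#[N+:7][N-:8]c1ccccc1.Fc1ccc([C:3]#[CH:6])cc1`

What does the group on C3 do to the height of the barrier when this ring closes?

I start from one member, the reaction as drawn: `Cl[C:5]#[N+:7][N-:8]c1ccccc1.Fc1ccc([C:3]#[CH:6])cc1>>Fc1ccc(-[c:3]2[c:5](Cl)[n:7][n:8](-c3ccccc3)[cH:6]2)cc1`. I take it apart. One molecule is `Cl[C:5]#[N+:7][N-:8]c1ccccc1`, and it stays the same in all four members. Its chain runs from C5, which holds the chlorine, through N7 to N8, and N8 holds a phenyl ring. As drawn, N7 has a positive formal charge and N8 a negative one. The other molecule is `Fc1ccc([C:3]#[CH:6])cc1`, an alkyne with one open end. C3 holds the group. C6 holds the hydrogen.

Now I connect them. C5 meets the end of the alkyne with the group. N8 meets the end with the hydrogen. Two bonds form, C5-C3 and N8-C6, and no bond breaks as drawn. At the transition state the reacting atoms C3, C5, N7, N8 and C6 form a ring of five atoms. I check the result against the drawing of the product, `Fc1ccc(-[c:3]2[cH:6][n:8](-c3ccccc3)[n:7][c:5]2Cl)cc1`. Walking round its ring, I go from C3 to C5, on to N7, on to N8, on to C6 and back to C3. The chlorine stays on C5, the phenyl ring stays on N8, and the hydrogen stays on C6. The group on C3 ends up next to the carbon with the chlorine. Every member forms these same two bonds and closes this same ring.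

So what differs? Only the group on C3, and C3 is itself a reacting atom. Any change therefore sits directly at one end of a forming bond. I line up the three other alkynes. The first is `COB(OC)[C:3]#[CH:6]`, where boron is bonded directly to C3 and holds two methoxy groups. The next is `c1cncc([C:3]#[CH:6])c1`. The last is `c1ccc([C:3]#[CH:6])nc1`.

I sort them by the atom attached to C3. The 4-fluorophenyl, 3-pyridyl and 2-pyridyl groups all attach through a ring carbon. The dimethoxyboryl group stands alone, attached through boron. Within the first set I look at the place of the odd atom in the six-membered ring. In the 4-fluorophenyl group the fluorine stands on the carbon opposite the point of attachment. In the 2-pyridyl group the ring nitrogen is bonded directly to the carbon that holds C3. In the 3-pyridyl group one ring carbon lies between them.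

Three questions are open. How high is each barrier? How much energy does each reaction release? And do the two new bonds grow evenly at the transition state in each member?

I need the convention before any energy: the setting, unless another is named: electronic energy, ωB97M-V/def2-TZVP//B3LYP-D3(BJ)/def2-SVP, the gas phase, with a barrier measured from the separated molecules.

I begin with the group attached through boron. The lowest barrier in electronic energy above the separated molecules at ωB97M-V/def2-TZVP//B3LYP-D3(BJ)/def2-SVP in the gas phase in the series is 2.7 kcal/mol, for the dimethoxyboryl member. Now the ring with the fluorine: the calculation has a barrier of 5.7 kcal/mol in electronic energy above the separated molecules at ωB97M-V/def2-TZVP//B3LYP-D3(BJ)/def2-SVP in the gas phase for the 4-fluorophenyl member. I set the two pyridyl groups side by side, and the barrier in electronic energy above the separated molecules at ωB97M-V/def2-TZVP//B3LYP-D3(BJ)/def2-SVP in the gas phase for the 3-pyridyl member, 5.4 kcal/mol, and that for the 2-pyridyl member, 4.4 kcal/mol, are about the same. Over all four I note a range of 3.0 kcal/mol between the lowest and the highest value of the barrier in electronic energy above the separated molecules at ωB97M-V/def2-TZVP//B3LYP-D3(BJ)/def2-SVP in the gas phase in the series.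

A second set of barriers stands beside these. I take the group on boron again and read a barrier of -1.8 kcal/mol in electronic energy above the separated molecules at B3LYP-D3(BJ)/def2-SVP in the gas phase for the dimethoxyboryl member. For all four members, this second set has a range of 3.8 kcal/mol between the lowest and the highest value of the barrier in electronic energy above the separated molecules at B3LYP-D3(BJ)/def2-SVP in the gas phase in the series.

On to the second question, one quantity at a time. All four products carry the same ring, with the chlorine on C5 and the phenyl ring on N8. What does each reaction release? In rising order of the reaction energy in electronic energy between the separate, relaxed molecules of the two sides at ωB97M-V/def2-TZVP//B3LYP-D3(BJ)/def2-SVP in the gas phase: the 2-pyridyl member, -119.8 kcal/mol; the 3-pyridyl member, -116.4 kcal/mol, and the 4-fluorophenyl member, -115.8 kcal/mol, about the same; the dimethoxyboryl member, -113.6 kcal/mol.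

Next comes the geometry of the saddle point. I look at the forming bond away from the group. C6 is bonded to C3, and N8 is the atom that reaches C6. How long is N8-C6 in each member? In rising order of the length of N8-C6 at the transition state: the dimethoxyboryl member, 2.34 Å; the 3-pyridyl member, 2.43 Å, and the 4-fluorophenyl member, 2.43 Å, and the 2-pyridyl member, 2.45 Å, about the same.

Then I turn to the forming bond at the carbon with the group. The optimised structures have C5-C3 at 2.41 Å at the transition state of the dimethoxyboryl member and C5-C3 at 2.38 Å at the transition state of the 4-fluorophenyl member. Beside them stand C5-C3 at 2.38 Å at the transition state of the 3-pyridyl member and C5-C3 at 2.39 Å at the transition state of the 2-pyridyl member.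

Distances alone leave the third question open. I move to bond orders. By bond order is meant the Wiberg bond order in the IAO basis, at B3LYP-D3(BJ)/def2-SVP.

How far have the new bonds come? The two forming bonds have made 15% of their change in bond order on average at the transition state of the dimethoxyboryl member. For the ring with the fluorine, the two forming bonds have made 14% of their change in bond order on average at the transition state of the 4-fluorophenyl member. The pyridyl groups come next: the two forming bonds have made 14% of their change in bond order on average at the transition state of the 3-pyridyl member, and the two forming bonds have made 14% of their change in bond order on average at the transition state of the 2-pyridyl member. Where on the path does that place the saddle point? The transition state is early in all four members.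

Does either new bond run ahead of its partner? I check the group on boron. N8-C6 and C5-C3 are about equally far along at the transition state of the dimethoxyboryl member. I check a ring with nitrogen too, and at the transition state of the 2-pyridyl member, C5-C3 and N8-C6 are about equally far along.

The evenness has a number of its own. For these two groups I write down a synchronicity of 0.93 at the transition state of the dimethoxyboryl member and a synchronicity of 0.95 at the transition state of the 2-pyridyl member. The other two groups have a synchronicity of 0.93 at the transition state of the 4-fluorophenyl member and a synchronicity of 0.94 at the transition state of the 3-pyridyl member.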